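Note to self, keep this one tidy. Start at the reactant end of the path, where every bond is still as drawn: `C[C@@:6]1([C:1](=O)c2c(F)c(F)c(F)c(F)c2F)[CH:7]=[CH:3][CH:8]=[CH:5]1`. The ring has five carbons: C6, C7, C3, C8 and C5. C6 is the one saturated ring atom. It carries a methyl group and an acyl group, and C1 is the carbonyl carbon of that acyl group. C1 also bears a benzene ring with five fluorines on it. The two ring double bonds are C7-C3 and C8-C5, and C3-C8 joins them.

The whole step as drawn: `C[C@@:6]1([C:1](=O)c2c(F)c(F)c(F)c(F)c2F)[CH:7]=[CH:3][CH:8]=[CH:5]1>>C[C:6]1=[CH:5][CH:8]=[CH:3][C@H:7]1[C:1](=O)c1c(F)c(F)c(F)c(F)c1F`. The step drawn here, read from left to right, is a [1,5]-sigmatropic shift of an acyl group around a cyclopentadiene ring.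

Compare the two sides atom by atom. On the right, C1 sits on C7, and C7 keeps its hydrogen. The methyl group stays on C6. The saturated ring atom is now C7. C6 and C7 are direct neighbours in the ring, so C1 moves by one ring position, and the carbonyl group and the fluorinated ring travel with it. So C1-C7 forms and C1-C6 breaks. In the ring, C6-C5 rises to a double bond, C3-C8 rises to a double bond, C7-C3 drops to a single bond and C8-C5 drops to a single bond.

Conventions for the rest of these notes: unless something else is named, an energy here is an electronic energy at B3LYP-D3(BJ)/def2-SVP in the gas phase, and a barrier is counted from the minimum at the reactant end of the path. Also, bond orders are Wiberg bond orders in the IAO basis.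

Look at C1 and its distances to C7 and C6. 2% into the stretch of the path in which the bonds change, the electronic energy at B3LYP-D3(BJ)/def2-SVP in the gas phase stands at 3.9 kcal/mol above the minimum at the reactant end of the path; C1-C7 is 2.25 Å long (bond order 0.08), C1-C6 is 1.56 Å long (0.87).

How high is the top of the path? The calculation has an 18.1 kcal/mol barrier in electronic energy above the minimum at the reactant end of the path at B3LYP-D3(BJ)/def2-SVP in the gas phase. Right beside it stands a 20.2 kcal/mol barrier in electronic energy above the minimum at the reactant end of the path at ωB97M-V/def2-TZVP//B3LYP-D3(BJ)/def2-SVP in the gas phase.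

Where does the transition state lie? The transition state lies at 52% of the stretch of the path in which the bonds change. Judged by how far the bond changes have come, the transition state is central.

How long are C1-C7 and C1-C6 there? 52% into the stretch of the path in which the bonds change, the electronic energy at B3LYP-D3(BJ)/def2-SVP in the gas phase stands at 18.1 kcal/mol above the minimum at the reactant end of the path; C1-C7 is 1.83 Å long (bond order 0.48), C1-C6 is 1.83 Å long (0.48).

Do these two bonds change together, or one after the other? Along the path C1-C7 and C1-C6 change together. At the transition state, C1-C7 and C1-C6 are about equally far along. As for the profile, the path runs in one stage.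

Back to C1, C7 and C6, now on the other slope of the saddle point. 97% into the stretch of the path in which the bonds change, the electronic energy at B3LYP-D3(BJ)/def2-SVP in the gas phase stands at 2.8 kcal/mol above the minimum at the reactant end of the path; C1-C7 is 1.56 Å long (bond order 0.89), C1-C6 is 2.24 Å long (0.08).

At 97% of that stretch the path is not yet at its end: the energy there lies 5.2 kcal/mol above the minimum at the product end of the path. The calculation gives a reaction energy of -2.4 kcal/mol in electronic energy between the minima at the two ends of the path at B3LYP-D3(BJ)/def2-SVP in the gas phase.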